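`CO[C:9]1=[CH:2][CH:7]=[CH:3][C@@H:8]1[SiH3:4]>>CO[C@@:9]1([SiH3:4])[CH:2]=[CH:7][CH:3]=[CH:8]1`

`Fc1ccc([C:9]2=[CH:2][CH:7]=[CH:3][C@@H:8]2[SiH3:4])cc1>>Fc1ccc([C@@:9]2([SiH3:4])[CH:2]=[CH:7][CH:3]=[CH:8]2)cc1`

The two reactions drawn here belong to one class: read from left to right, each is a [1,5]-sigmatropic shift of a silyl group around a cyclopentadiene ring.

Both reactions start from the same skeleton: a five-membered carbon ring made of C9, C2, C7, C3 and C8, with a silyl group on C8. C8 is the one ring carbon with no double bond in the starting material, and it also carries a hydrogen. Reading the drawing as a chemist at the bench reads any rearrangement, I look for what has to be cut and what has to be joined. The Si4-C8 bond breaks and the Si4-C9 bond forms, and C8 and C9 are neighbours in the ring. C9-C2 and C7-C3 each drop to a single bond, and C2-C7 and C8-C3 each rise to a double bond.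

One group differs. The methoxy member has a methoxy group on C9, attached through its oxygen. The 4-fluorophenyl member has a benzene ring there, attached through a ring carbon, with fluorine para to that attachment. In both members this group sits directly on C9, the atom that gains the bond to silicon, and next to C8, the atom that loses it. Each product is a cyclopentadiene whose saturated ring carbon, C9, carries the silyl group and the varied group side by side, with C8 left bearing one hydrogen.

The zero of both barriers is the reactant at its lowest located minimum; the kind of energy and the level stay the same throughout: electronic energy, at B3LYP-D3(BJ)/def2-SVP; both media are asked on one set of geometries, optimised in the gas phase; which barrier is the lower is said only for gaps over 1.0 kcal/mol.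

In the gas phase the calculation gives 20.9 kcal/mol for the methoxy member and 17.1 kcal/mol for the 4-fluorophenyl member: the two lie 3.8 kcal/mol apart, and the 4-fluorophenyl member has the lower barrier.

In a conductor-like polarizable continuum model of acetonitrile, the methoxy member has a barrier of 20.9 kcal/mol and the 4-fluorophenyl member one of 17.2 kcal/mol; the gap is 3.7 kcal/mol, and the lower barrier is the 4-fluorophenyl member's.

Going from the gas phase to the conductor-like model of acetonitrile, the barrier of the methoxy member moves by 0.0 kcal/mol, that of the 4-fluorophenyl member by +0.1 kcal/mol; the gap, the 4-fluorophenyl member's barrier less the methoxy member's, goes from -3.8 kcal/mol to -3.7 kcal/mol: a move of 0.1 kcal/mol.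

Taking the counted pairs of the class together, 132 pairs of 107 reactions, the sizes of the moves have these medians: 0.1 kcal/mol for a barrier, 0.2 kcal/mol for a gap; for eight of ten gaps the move is 0.5 kcal/mol or less; among the 98 pairs with a called gap in the gas phase the order is the same in the conductor-like model of acetonitrile for 95, the other way round for none and too close to call for 3; this pair is one of those counted.

If a further pair of this class is in question, the gap in the gas phase carries over to the conductor-like model of acetonitrile as it is, within 0.5 kcal/mol in eight cases of ten; a barrier by itself moves by 0.1 kcal/mol in the median, no further than a gap (0.2 kcal/mol); how true the continuum model is lies outside these numbers.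

The gap of this pair moves by 0.1 kcal/mol, which lies within the 0.5 kcal/mol of eight in ten; the pair's order holds: the 4-fluorophenyl member has the lower barrier in the gas phase and in the conductor-like model of acetonitrile.

How often such an estimate holds was counted on some computed cases of the class; for further cases it may hold less often.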